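In `Fc1cc(F)cc([C:1]2=[CH:3][CH:9]=[CH:6][C@@H:8]2[SiH3:7])c1>>Fc1cc(F)cc([C:1]2=[CH:8][C@@H:6]([SiH3:7])[CH:9]=[CH:3]2)c1`, the bond that has to form is Si7-C6 and the bond that has to break is Si7-C8. As drawn, from left to right, this step is a [1,5]-sigmatropic shift of a silyl group around a cyclopentadiene ring. The reactant has a five-membered carbon ring made of C1, C3, C9, C6 and C8. C8 is its one saturated carbon, drawn as a stereocentre: it bears the silyl group through Si7, carries one hydrogen, and has C1 and C6 as its ring neighbours. Si7 itself carries three hydrogens and no other group. The ring holds two drawn double bonds, C3-C1 and C6-C9, joined through the single bond C9-C3. C3, C9 and C6 each bear one hydrogen. C1 bears the aryl group, a phenyl ring with two fluorine atoms, each meta to the bond that ties the phenyl ring to C1. Neither molecule carries a formal charge. C8 and C6 are directly bonded, so silicon passes to the adjacent ring atom. In the same step, C8-C1 rises to a double bond and C9-C3 rises to a double bond, while C6-C9 drops to a single bond and C3-C1 drops to a single bond. The saturated ring carbon of the product is C6, which now bears the silyl group and its hydrogen and is drawn as a stereocentre, while C8 keeps its hydrogen and C1 keeps the aryl group. The ring stays five-membered in the product. The geometries come from B3LYP-D3(BJ)/def2-SVP; the barriers, electronic energies in the gas phase, count from the reactant at its lowest located minimum. 11.5 kcal/mol at M06-2X/def2-TZVP, 12.4 kcal/mol at ωB97M-V/def2-TZVP: this step's barrier moves by +0.9 kcal/mol between the two. The 212 steps of its class computed alike show +1.0 kcal/mol in the median for that change, eight of ten between +0.7 kcal/mol and +1.1 kcal/mol: this step lies inside that span. Add the class's median to a barrier at M06-2X/def2-TZVP: in eight of ten or more of these steps the sum lay within 0.3 kcal/mol of the barrier at ωB97M-V/def2-TZVP; on a next step of the class allow for as much. For this step too the sum came within the allowance: 12.5 kcal/mol, 0.1 kcal/mol from its barrier at ωB97M-V/def2-TZVP.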